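Study notes, two regiochemical ways for one dipole to add to one ring. Start with the drawings. In `CC[C:4]#[N+:7][O-:8]` the ethyl group sits on C4, N7 stands in the middle with a formal plus charge, and O8 is the end atom with a formal minus charge. In `CO[C:2]1=[CH:1]CCC1=O` the ring has five atoms and one ring double bond, between C1 and C2. C2 carries the methoxy group and has the ring carbonyl carbon as its neighbour. C1 carries one hydrogen and has a ring methylene as its neighbour.

The dipole has two ends and the double bond has two carbons, so there are two ways to join them. Path 2 is `CC[C:4]#[N+:7][O-:8].CO[C:2]1=[CH:1]CCC1=O>>CC[C:4]1=[N:7][O:8][C@@:2]2(OC)C(=O)CC[C@@H:1]12`, with C4-C1 and O8-C2 as the new bonds. Path 1 is `CC[C:4]#[N+:7][O-:8].CO[C:2]1=[CH:1]CCC1=O>>CC[C:4]1=[N:7][O:8][C@H:1]2CCC(=O)[C@@:2]12OC`, with C4-C2 and O8-C1 as the new bonds. On either path C1-C2 drops to a single bond, and C4-N7 drops from a triple to a double bond. At the transition state the reacting atoms form a ring of five atoms on both paths. In the product of path 2, C2 carries O8 and the methoxy oxygen, and C1 carries C4. In the product of path 1, C2 carries C4 and the methoxy oxygen, and O8 sits on C1 beside its hydrogen.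

Now the blind forecast from these structures. The forecaster mistook C4 for the nucleophilic end of the dipole, which in a nitrile oxide is the oxygen, O8. On that premise, the forecaster reasoned that the carbonyl group would draw density from C1 and leave it open to attack by C4. The forecaster thought that the methoxy group on C2 would help that carbon carry partial positive charge and take O8. The forecaster judged that the substituted C2 would accept the slim oxygen end more readily than the carbon with the ethyl group. The forecaster argued that path 1 would pair each end of the dipole with the wrong carbon. The forecaster expected that path 2 would have the lower barrier and that the gap would be a clear one.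

Unless something else is named, an energy here is an electronic energy at ωB97M-V/def2-TZVP on geometries from B3LYP-D3(BJ)/def2-SVP in the gas phase, and a barrier is counted from the separated molecules. On the pair of barriers, the blind forecast that path 2 would have the lower barrier holds: the barrier in electronic energy above the separated molecules at ωB97M-V/def2-TZVP//B3LYP-D3(BJ)/def2-SVP in the gas phase on path 1, 13.2 kcal/mol, is higher than that on path 2, 11.9 kcal/mol. The blind forecast of 4.0 kcal/mol for the gap by which path 2 would lie below the other, both barriers taken in electronic energy above the separated molecules at ωB97M-V/def2-TZVP//B3LYP-D3(BJ)/def2-SVP in the gas phase, came out 2.7 kcal/mol too large. For my own reference: path 2 is favoured over path 1, of the paths computed, and the barrier in electronic energy above the separated molecules at ωB97M-V/def2-TZVP//B3LYP-D3(BJ)/def2-SVP in the gas phase of path 2 lies 1.3 kcal/mol below that of path 1.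

A second set of barriers comes with the geometries: the barrier in electronic energy above the separated molecules at B3LYP-D3(BJ)/def2-SVP in the gas phase on path 2, 4.7 kcal/mol, is lower than that on path 1, 8.2 kcal/mol. On the two products, the reaction energy in electronic energy between the separate, relaxed molecules of the two sides at ωB97M-V/def2-TZVP//B3LYP-D3(BJ)/def2-SVP in the gas phase on path 2, -46.1 kcal/mol, is lower than that on path 1, -40.8 kcal/mol.

Next, the transition states in terms of their bonds. The bond orders are of Wiberg's kind, in the IAO basis, at B3LYP-D3(BJ)/def2-SVP. The transition state is early in both paths.

Start with path 2, where C4 meets C1 and O8 meets C2. C4-C1 has made 31% of its change in bond order at the transition state of path 2, and O8-C2 has made 13% of its change in bond order. For my notes on that pair of bonds: at the transition state of path 2, O8-C2 is less advanced than C4-C1. This saddle point has a synchronicity of 0.57 at the transition state of path 2.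

Now path 1, where C4 meets C2 and O8 meets C1. C4-C2 has made 32% of its change in bond order at the transition state of path 1, and O8-C1 has made 34% of its change in bond order. This saddle point has a synchronicity of 0.96 at the transition state of path 1.

Setting the two saddle points side by side, the synchronicity at the transition state of path 1, 0.96, is larger than that at the transition state of path 2, 0.57. Then the mean shares: the mean share of their change in bond order that the two forming bonds have made at the transition state of path 1, 33%, is larger than that at the transition state of path 2, 22%.

And how does the barrier go with the mean share of bond change at the transition state?

In this pair the lower barrier in electronic energy above the separated molecules at ωB97M-V/def2-TZVP//B3LYP-D3(BJ)/def2-SVP in the gas phase goes with the smaller mean share of their change in bond order that the two forming bonds have made at the transition state.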